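The bonds to be made and broken are named by the atom labels of the reaction as drawn: `C[C:3](/[CH:4]=[C:6](/c1ccc(C#N)cc1)[CH:8]=[CH2:7])=[C:5]=O>>C[C:3]1=[CH:4][C:6](c2ccc(C#N)cc2)=[CH:8][CH2:7][C:5]1=O`. As drawn, from left to right, this step is a six-electron ring closure of a dienylketene to a cyclohexa-2,4-dienone. The reactant is an open chain that ends in a ketene unit, in which C5 carries double bonds to oxygen and to C3. C3 also bears a methyl group and is joined to C4, a carbon with one hydrogen. C4 is double-bonded to C6, and C6 bears two groups: a phenyl ring with a cyano group para to the point of attachment, and a vinyl group made up of C8 and C7, with C7 as its methylene end. The new bond is C5-C7, which joins the ketene carbon to that methylene end and closes a six-membered ring. No atom loses a bonded partner. C5-C3 drops to a single bond, C4-C6 drops to a single bond and C8-C7 drops to a single bond. C3-C4 rises to a double bond and C6-C8 rises to a double bond. The product is a cyclic ketone with C5 as its carbonyl carbon, bonded within the ring to C3 and C7. C7 is the one ring atom with four single bonds, two of them to hydrogen. C6 stands opposite C5 in the ring, with two ring atoms between them along either path. One set of geometries, optimised at B3LYP-D3(BJ)/def2-SVP, serves both levels; the comparison is of electronic energies in the gas phase; by reaction energy is meant the difference between the minima at the two ends of the path. This step's reaction energy reads -32.4 kcal/mol at B3LYP-D3(BJ)/def2-SVP and -29.5 kcal/mol at B3LYP-D3(BJ)/def2-TZVP; the shift is +2.9 kcal/mol. Among the 67 steps counted for this class, the same change of level shifts the reaction energy by +2.7 kcal/mol in the median, by +2.2 kcal/mol to +3.1 kcal/mol in eight of ten; this step, one of those counted, lies inside that span. With a further step of this class in hand, the class's rule gives that step's reaction energy at B3LYP-D3(BJ)/def2-TZVP as the one at B3LYP-D3(BJ)/def2-SVP plus 2.7 kcal/mol, with a margin of 0.5 kcal/mol, as far as that span reaches from the median; the margin tells how well the one level can stand in for the other in this class, not how accurate either is. This step by the rule: -32.4 kcal/mol plus 2.7 kcal/mol comes to -29.7 kcal/mol; the calculation at B3LYP-D3(BJ)/def2-TZVP has -29.5 kcal/mol, 0.2 kcal/mol away, inside the margin.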